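`FC(F)(F)[C:1]#[N+:8][O-:3].C[C:9](C1CC1)=[S:6]`

What changes in this reaction when the ethyl group on C9 is swapped for a cyclopropyl group?

Begin with the bonds to be made, C1-S6 and O3-C9, and keep this drawing of the cyclopropyl member in view: `FC(F)(F)[C:1]#[N+:8][O-:3].C[C:9](C1CC1)=[S:6]>>C[C@@:9]1(C2CC2)[O:3][N:8]=[C:1](C(F)(F)F)[S:6]1`. C1-S6 and O3-C9 form in the same step. The drawn product holds a ring of five atoms: C9, O3, N8, C1 and S6. Nothing is drawn as breaking, but S6-C9 drops to a single bond and C1-N8 drops from a triple to a double bond.

Now the change. The sulfur-bearing molecule is `C[C:9](=[S:6])C1CC1` in the cyclopropyl member and `CC[C:9](C)=[S:6]` in the ethyl member, and the other molecule, `[O-][N+]#CC(F)(F)F`, is the same in both. In each, C9 carries a methyl group beside the varied group. The varied group sits directly on C9, an atom that gains a bond in the ring closure.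

That leaves some open questions. How high is the barrier in each member? How long are the forming bonds at each transition state? How evenly do they form?

Take the barrier to begin with. Barriers are counted from the separated molecules; unless something else is named they are given in electronic energy, in the gas phase, at ωB97M-V/def2-TZVP//B3LYP-D3(BJ)/def2-SVP. In the calculation, from the ethyl member to the cyclopropyl member the barrier in electronic energy above the separated molecules at ωB97M-V/def2-TZVP//B3LYP-D3(BJ)/def2-SVP in the gas phase goes up by 1.5 kcal/mol, from 4.6 kcal/mol to 6.1 kcal/mol.

The group stands on C9. The bond to ask about next is O3-C9. How long is it at each transition state? In the optimised structures, O3-C9 at the transition state of the ethyl member, 2.57 Å, is shorter than that bond at the transition state of the cyclopropyl member, 2.76 Å. And what of C1-S6, at the other side of the forming ring? Here C1-S6 at the transition state of the cyclopropyl member, 2.32 Å, is shorter than that bond at the transition state of the ethyl member, 2.42 Å.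

Bond orders come in for the next question, how far each new bond has come. Bond orders are Wiberg bond orders in the IAO basis, at B3LYP-D3(BJ)/def2-SVP. On that measure, the mean share of their change in bond order that the two forming bonds have made at the transition state of the ethyl member, 21%, and that at the transition state of the cyclopropyl member, 22%, are about the same. As for the place on the path, the transition state is early in both members. Within the cyclopropyl member, at the transition state of the cyclopropyl member, C1-S6 is further along than O3-C9.

How evenly do the two bonds change? The synchronicity at the transition state of the ethyl member, 0.74, is larger than that at the transition state of the cyclopropyl member, 0.57.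

Where does the step end? The reaction energy in electronic energy between the separate, relaxed molecules of the two sides at ωB97M-V/def2-TZVP//B3LYP-D3(BJ)/def2-SVP in the gas phase for the ethyl member, -53.6 kcal/mol, is lower than that for the cyclopropyl member, -49.5 kcal/mol.

The method that optimised the geometries has barriers of its own as well: the barrier in electronic energy above the separated molecules at B3LYP-D3(BJ)/def2-SVP in the gas phase for the ethyl member, 0.2 kcal/mol, and that for the cyclopropyl member, 1.0 kcal/mol, are about the same.

Does the C1-S6 distance at the transition state go along with the barrier here?

In this pair the lower barrier in electronic energy above the separated molecules at ωB97M-V/def2-TZVP//B3LYP-D3(BJ)/def2-SVP in the gas phase goes with the longer C1-S6 distance at the transition state.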